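`CC(=O)/[CH:5]=[N+:4](/C)[O-:1].C[C:6]([N+](=O)[O-])=[CH2:9]>>CC(=O)[C@@H:5]1[N:4](C)[O:1][CH2:9][C@:6]1(C)[N+](=O)[O-]`

`C/[CH:5]=[N+:4](/C)[O-:1].C[C:6]([N+](=O)[O-])=[CH2:9]>>C[C@H:5]1[N:4](C)[O:1][CH2:9][C@@:6]1(C)[N+](=O)[O-]`

As drawn, from left to right, either reaction is a 1,3-dipolar cycloaddition of a nitrone to an alkene.

Same in both: the alkene and the nitrone core. The alkene has a methylene end, C9, and a substituted end, C6, which carries a methyl group and a nitro group. In the nitrone, C5 is double-bonded to N4; N4 has a formal positive charge and carries a methyl group and O1, which has a formal negative charge. C5 also holds one hydrogen.

Two bonds form in each reaction: C5-C6 and O1-C9. No bond breaks as drawn. C5-N4 drops to a single bond, and C6-C9 drops to a single bond. N4 and O1 have lost their formal charges in the product.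

The one change sits on C5: the acetyl member has an acetyl group there, with its carbonyl carbon bonded to C5, and the methyl member has a methyl group. C5 gains a bond, so the changed group stands directly on a reacting atom.

Each product is an isoxazolidine, a ring of five atoms running N4, O1, C9, C6, C5. The nitro and methyl groups stay on C6, and the methyl group stays on N4. C5 and C6 are stereocentres.

A barrier means, for both members, the height above the separated molecules; two barriers that lie 1.0 kcal/mol or less apart count as too close to call; no structure is optimised anew in the solvent model: the geometries are the gas-phase ones; every barrier below is an electronic energy at B3LYP-D3(BJ)/def2-SVP. The members are compared by their exo transition states, and the endo ones are left out.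

The acetyl member's barrier stands at 8.9 kcal/mol and the methyl member's at 5.7 kcal/mol in the gas phase: the two lie 3.2 kcal/mol apart, and the methyl member has the lower barrier.

In a conductor-like polarizable continuum model of acetonitrile the calculation gives 9.3 kcal/mol for the acetyl member and 7.2 kcal/mol for the methyl member: the two lie 2.1 kcal/mol apart, and the methyl member has the lower barrier.

Set against the gas phase, the conductor-like model of acetonitrile moves the acetyl member's barrier by +0.4 kcal/mol and the methyl member's by +1.5 kcal/mol; with its sign, as the methyl member's barrier less the acetyl member's, the gap reads -3.2 kcal/mol and then -2.1 kcal/mol: a move of 1.1 kcal/mol.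

With 161 pairs of 208 reactions of this class counted, a gap moves by 0.4 kcal/mol in the median where a barrier moves by 2.9 kcal/mol (sizes alone), and by 1.0 kcal/mol or less in eight pairs of ten; the order that is called in the gas phase, in 97 pairs, stands in the conductor-like model of acetonitrile in 78, is turned round in 2 and is too close to call in 17; this pair is one of those counted.

For a further pair of this class, carry the gap over from the gas phase to the conductor-like model of acetonitrile unchanged and allow 1.0 kcal/mol, which covers eight cases of ten; a barrier by itself moves by 2.9 kcal/mol in the median, at least twice as far as a gap (0.4 kcal/mol); these numbers leave aside how near the continuum model comes to the truth.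

Worked on this pair: a move of 1.1 kcal/mol, beyond the 1.0 kcal/mol that eight of ten keep; the order of the two holds, with the methyl member the lower in the gas phase as in the conductor-like model of acetonitrile.

How often such an estimate holds was counted on some computed cases of the class; for further cases it may hold less often.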